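`C[C@]1(CCO)[O:9][CH2:1]1`

What sits at the reacting atoms? A three-membered ring holds C1, O9 and a third ring atom, a carbon that carries a methyl group and a two-carbon chain ending in a hydroxyl group. This substituted carbon is the neighbour of both C1 and O9. C1 is the methylene end of the ring, with H1a and H1b as its two hydrogens, and O9 is the ring oxygen. Neither bears a formal charge: `C[C@]1(CCO)[O:9][CH2:1]1>>C[C@]1(CCO)[O+:9]=[C-:1]1.[H][H]`.

What changes in this step is this: a hydrogen-hydrogen bond forms, two carbon-hydrogen bonds break and a carbon-oxygen single bond becomes a double bond; the class of this step holds steps that start from one molecule, taken from two public data sets and computed anew, that share one pattern of such changes with it. In the steps of one class the same bonds change and the same ones share an atom; the members have at most 8 non-hydrogen atoms.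

Where do the two hydrogens come from? H1a and H1b both stand on C1, so one and the same carbon gives up both of them.

Which bonds change, and between which atoms? C1-H1a breaks and C1-H1b breaks, H1a-H1b forms, and C1-O9 rises to a double bond.

What is new in the products? The ring compound `C[C@@]1(CCO)[C-:1]=[O+:9]1` has a formal negative charge on C1, which now bears no hydrogen, and a formal positive charge on O9. Beside it stands dihydrogen, `[H][H]`.

How do the reacting atoms lie at the saddle point? H1a, H1b and C1 form a three-membered ring there, and O9 lies outside it.

In this class one molecule passes through the saddle point; level, geometries and harmonic frequencies: B3LYP-D3(BJ)/def2-SVP, gas phase; both barriers count from the minimum at the reactant end of the path. At absolute zero the vibrations still hold energy, the zero-point energy; its change up to the saddle point corrects the electronic barrier. This step's barrier: 93.8 kcal/mol in electronic energy, 87.0 kcal/mol with zero-point energy; the correction is -6.8 kcal/mol. 64 steps counted for the class: a median correction of -6.6 kcal/mol, four in five between -7.0 kcal/mol and -6.3 kcal/mol; this step's correction lies inside that range. An estimate for a further step of the class: its electronic barrier with 6.6 kcal/mol taken off, give or take 0.4 kcal/mol; at least four counted steps in five bear that out. Here: 87.2 kcal/mol with the median correction, 87.0 kcal/mol by the calculation: 0.2 kcal/mol apart, inside the margin.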